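Student: Here is the step: `C[N-:8][N+:4]#[C:1]c1ccc(F)cc1.C[C:9]#[C:3]C(F)F>>C[n:8]1[n:4][c:1](-c2ccc(F)cc2)[c:9](C)[c:3]1C(F)F`. Which bonds change, and what does the transition state look like?

Tutor: Start with the bonds. Two new bonds have to be made, C1-C9 and N8-C3, and the drawing shows no bond that has to break. The product is a ring of five atoms. Now look at what stands on the reacting atoms. C1 bears a fluorophenyl group and N8 a methyl group. C9 bears a methyl group and C3 a difluoromethyl group. N4 carries no substituent and is bonded to both C1 and N8. The step drawn here, read from left to right, is a 1,3-dipolar cycloaddition of a nitrile imine to an alkyne. Partner A is `C[N-:8][N+:4]#[C:1]c1ccc(F)cc1`, which bears C1, N4 and N8, and partner B is `C[C:9]#[C:3]C(F)F`, which bears C3 and C9.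

Several questions arise from this drawing. How far apart are the atoms of each new bond at the saddle point? Has one new bond come further than the other? Which partner hands charge to which?

Take the geometry. The saddle point, which has a single imaginary frequency of 303i cm-1, shows lengths of 2.37 Å for C1-C9 and 2.38 Å for N8-C3 at the transition state. Set beside that the end of the path, with a C1-C9 distance of 1.43 Å at the product end of the path and an N8-C3 distance of 1.37 Å.

Now the bonding itself. The bond orders are of Wiberg's kind, in the IAO basis and the charges are IAO charges, at B3LYP-D3(BJ)/def2-SVP. In these terms the saddle point has a C1-C9 bond order of 0.21 at the transition state and an N8-C3 bond order of 0.19. Among the bonds already present, it has an N4-N8 bond order of 1.48, a C1-N4 bond order of 2.02 and a C9-C3 bond order of 2.55. Measured against the whole path, C1-C9 stands at 16% of its change in bond order, and N8-C3 stands at 15% of its change in bond order. C1-C9 and N8-C3 are about equally far along at the transition state, with a synchronicity of 0.96 at the transition state. This is an early transition state, and along the path the bonds change in one stage.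

Which partner hands over charge? Partner A has given up 0.08 e of charge at the transition state, and partner B has taken up 0.08 e of charge at the transition state. How do the frontier orbitals pair up? The gap from the HOMO of partner A to the LUMO of partner B at B3LYP-D3(BJ)/def2-SVP, 6.2 eV, and the gap from the HOMO of partner B to the LUMO of partner A at B3LYP-D3(BJ)/def2-SVP, 6.3 eV, are about the same.

That leaves the height of the step. The level is M06-2X/def2-TZVP//B3LYP-D3(BJ)/def2-SVP in the gas phase and the energies are given in free energy (harmonic, 1 atm), unless something else is named; a barrier is counted from the complex of the two partners. Reaching the saddle point takes a barrier of 16.4 kcal/mol in free energy (harmonic, 1 atm) above the complex of the two partners at M06-2X/def2-TZVP//B3LYP-D3(BJ)/def2-SVP in the gas phase. And where does the step end? It closes with a reaction energy in free energy (harmonic, 1 atm) between the minima at the two ends of the path at M06-2X/def2-TZVP//B3LYP-D3(BJ)/def2-SVP in the gas phase that comes to -91.8 kcal/mol.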